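What can be read off the drawings before any energy is known? In `CS(=O)(=O)/[CH:3]=[CH:6]/[CH:7]=[CH2:9].FC[CH:1]=[O:5]>>CS(=O)(=O)[C@@H:3]1[CH:6]=[CH:7][CH2:9][O:5][C@H:1]1CF` the aldehyde carbon C1 carries a fluoromethyl group, and the diene end C3 carries a methylsulfonyl group. In `[CH2:3]=[CH:6][CH:7]=[CH2:9].FC[CH:1]=[O:5]>>FC[C@@H:1]1[CH2:3][CH:6]=[CH:7][CH2:9][O:5]1` a hydrogen stands at that position on C3, and the aldehyde partner is unchanged. Two bonds form in each reaction: C3-C1 at one end of the diene and C9-O5 at the other, so a six-membered ring closes. Along the way C1-O5, C3-C6 and C7-C9 each drop to a single bond, and C6-C7 rises to a double bond. The varied group therefore sits directly on an atom that gains a bond. In both members the reacting atoms form a ring of six atoms at the transition state, on the exo path.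

The question is whether one group on C3 shifts the barrier, and in which direction. The forecaster reasoned that electrons would flow from the diene toward the aldehyde. It reasoned that the sulfonyl group would pull charge from C3 and weaken the attack on C1. To the forecaster the fluorine left the aldehyde electron-poor too, and it judged the pairing mismatched. The forecaster also expected some penalty from the fluoromethyl and methylsulfonyl groups lying near each other. The forecaster concluded that the hydrogen member would have the lower barrier and guessed the size of the gap as well.

Unless the sentence names something else, read every energy as electronic energy at ωB97M-V/def2-TZVP on geometries from B3LYP-D3(BJ)/def2-SVP in the gas phase and every barrier as measured from the separated molecules. The blind forecast that the hydrogen member would have the lower barrier does not hold: the barrier in electronic energy above the separated molecules at ωB97M-V/def2-TZVP//B3LYP-D3(BJ)/def2-SVP in the gas phase for the hydrogen member, 24.0 kcal/mol, is higher than that for the methylsulfonyl member, 21.5 kcal/mol. As for the size, the blind forecast of 3.0 kcal/mol for the gap by which the hydrogen member would lie below the other, both barriers taken in electronic energy above the separated molecules at ωB97M-V/def2-TZVP//B3LYP-D3(BJ)/def2-SVP in the gas phase, came out 5.5 kcal/mol too large. How wide a distance lies between the two barriers, then? The barrier in electronic energy above the separated molecules at ωB97M-V/def2-TZVP//B3LYP-D3(BJ)/def2-SVP in the gas phase of the methylsulfonyl member lies 2.5 kcal/mol below that of the hydrogen member.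

A barrier is one number; the transition states have to be examined bond by bond. By bond order is meant the Wiberg bond order in the IAO basis, at B3LYP-D3(BJ)/def2-SVP. The group stands on C3. The bond to ask about next is C3-C1, at the atom that carries it. How far has it come? The share of its change in bond order that C3-C1 has made at the transition state of the methylsulfonyl member, 39%, is smaller than that at the transition state of the hydrogen member, 46%. Then the other new bond, C9-O5, at the opposite end of the diene: how far has that one come? The share of its change in bond order that C9-O5 has made at the transition state of the hydrogen member, 34%, is smaller than that at the transition state of the methylsulfonyl member, 41%. Within the methylsulfonyl member, how do the two bonds stand against each other? At the transition state of the methylsulfonyl member, C9-O5 and C3-C1 are about equally far along. The mean of the two bonds has to be checked as well. The mean share of their change in bond order that the two forming bonds have made at the transition state of the hydrogen member, 40%, and that at the transition state of the methylsulfonyl member, 40%, are about the same. How evenly do the bonds change in each member? The synchronicity at the transition state of the hydrogen member, 0.86, is smaller than that at the transition state of the methylsulfonyl member, 0.98. Where on the path does each transition state stand? The transition state is central in both members.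

Where does the step end? The reaction energy in electronic energy between the separate, relaxed molecules of the two sides at ωB97M-V/def2-TZVP//B3LYP-D3(BJ)/def2-SVP in the gas phase for the methylsulfonyl member, -31.2 kcal/mol, is lower than that for the hydrogen member, -29.8 kcal/mol. And the barriers from the geometry calculation itself? The barrier in electronic energy above the separated molecules at B3LYP-D3(BJ)/def2-SVP in the gas phase for the hydrogen member, 18.1 kcal/mol, is higher than that for the methylsulfonyl member, 11.9 kcal/mol.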